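A: In `C[S@:2](=[O:1])[CH2:9][CH2:6]c1ccc(Br)cc1>>C[S:2][OH:1].Brc1ccc([CH:6]=[CH2:9])cc1`, S2 carries a methyl group, the oxygen O1 and the methylene carbon C9. C9 is bonded to C6, and C6 carries H6 and the para-bromophenyl ring.

B: What has to change to reach the right-hand side?

A: H6 has to pass from carbon to oxygen: H6-C6 breaks and the new bond H6-O1 forms. C9-S2 breaks as well, S2-O1 drops to a single bond, and C6-C9 rises to a double bond.

B: Which atoms end up in which product?

A: One product holds the methyl group, S2, O1 and H6. The other holds the ring with C6 and C9.

A: As drawn, from left to right, this step is a sulfoxide syn elimination.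

B: Where was the geometry found?

A: The saddle point and the minima on both sides were optimised at B3LYP-D3(BJ)/def2-SVP. Every other level we discuss is a single point on those geometries.

B: Then some questions are open. How high is the barrier at that level? How far does the number differ from level to level, and what happens to the reaction energy?

A: Take the geometry's own level. Energies are given in electronic energy at B3LYP-D3(BJ)/def2-SVP in the gas phase, unless something else is named, and a barrier is counted from the reactant at its lowest located minimum. For this step the calculation gives a 23.6 kcal/mol barrier in electronic energy above the reactant at its lowest located minimum at B3LYP-D3(BJ)/def2-SVP in the gas phase. Alongside it comes a 10.9 kcal/mol reaction energy in electronic energy between the separate, relaxed molecules of the two sides at B3LYP-D3(BJ)/def2-SVP in the gas phase.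

B: Now hold the functional and change the basis set. What does B3LYP-D3(BJ)/6-31G(d) give?

A: That single point has a 27.6 kcal/mol barrier in electronic energy above the reactant at its lowest located minimum at B3LYP-D3(BJ)/6-31G(d)//B3LYP-D3(BJ)/def2-SVP in the gas phase. For the two sides of the step it has a 15.1 kcal/mol reaction energy in electronic energy between the separate, relaxed molecules of the two sides at B3LYP-D3(BJ)/6-31G(d)//B3LYP-D3(BJ)/def2-SVP in the gas phase. Set against B3LYP-D3(BJ)/def2-SVP, B3LYP-D3(BJ)/6-31G(d)//B3LYP-D3(BJ)/def2-SVP raises the barrier, counted from the reactant at its lowest located minimum, by 4.0 kcal/mol, both in electronic energy in the gas phase.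

B: And B3LYP-D3(BJ)/def2-TZVP?

A: There the step has a 29.8 kcal/mol barrier in electronic energy above the reactant at its lowest located minimum at B3LYP-D3(BJ)/def2-TZVP//B3LYP-D3(BJ)/def2-SVP in the gas phase. Its two sides are separated by a 16.6 kcal/mol reaction energy in electronic energy between the separate, relaxed molecules of the two sides at B3LYP-D3(BJ)/def2-TZVP//B3LYP-D3(BJ)/def2-SVP in the gas phase. Set against B3LYP-D3(BJ)/def2-SVP, B3LYP-D3(BJ)/def2-TZVP//B3LYP-D3(BJ)/def2-SVP raises the barrier, counted from the reactant at its lowest located minimum, by 6.2 kcal/mol, both in electronic energy in the gas phase.

B: Keep that basis set and change the functional. What stands at M06-2X/def2-TZVP?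

A: This single point yields a 32.7 kcal/mol barrier in electronic energy above the reactant at its lowest located minimum at M06-2X/def2-TZVP//B3LYP-D3(BJ)/def2-SVP in the gas phase. Beside it stands a 16.1 kcal/mol reaction energy in electronic energy between the separate, relaxed molecules of the two sides at M06-2X/def2-TZVP//B3LYP-D3(BJ)/def2-SVP in the gas phase. Set against B3LYP-D3(BJ)/def2-SVP, M06-2X/def2-TZVP//B3LYP-D3(BJ)/def2-SVP raises the barrier, counted from the reactant at its lowest located minimum, by 9.1 kcal/mol, both in electronic energy in the gas phase.

B: One level remains, ωB97M-V/def2-TZVP. What are its numbers for this step?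

A: The calculation there arrives at a 34.5 kcal/mol barrier in electronic energy above the reactant at its lowest located minimum at ωB97M-V/def2-TZVP//B3LYP-D3(BJ)/def2-SVP in the gas phase. With it goes an 18.2 kcal/mol reaction energy in electronic energy between the separate, relaxed molecules of the two sides at ωB97M-V/def2-TZVP//B3LYP-D3(BJ)/def2-SVP in the gas phase. Set against B3LYP-D3(BJ)/def2-SVP, ωB97M-V/def2-TZVP//B3LYP-D3(BJ)/def2-SVP raises the barrier, counted from the reactant at its lowest located minimum, by 10.9 kcal/mol, both in electronic energy in the gas phase.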